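Which bonds have to be made and which have to give way, atom by atom, in `O=[C:5]=[CH:6]F.O=[C:8]=[CH:1]F>>O=[C:5]1[C@@H:6](F)[C:8](=O)[C@@H:1]1F`?

The step drawn here, read from left to right, is a [2+2] cycloaddition of two ketenes to a cyclobutane-1,3-dione.

What are the two molecules? They have one constitution and differ by their labels alone: `O=[C:5]=[CH:6]F` and `O=[C:8]=[CH:1]F`. In the one, oxygen is doubly bonded to C5, and C5 is doubly bonded to C6, which bears a fluorine and a hydrogen. In the other, oxygen is doubly bonded to C8, and C8 is doubly bonded to C1, which also bears a fluorine and a hydrogen.

Which atoms are joined across the two molecules? C6-C8 forms between the fluorine-bearing carbon of the one molecule and the oxygen-bearing carbon of the other. C5-C1 forms in the same step, with the roles of the molecules exchanged: C5 bears oxygen and C1 bears fluorine.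

What happens to the existing bonds? C6-C5 drops to a single bond, and C1-C8 drops to a single bond. Each of these links remains in the drawn product, so the drawing has two bonds that form and none that breaks. The carbon-oxygen double bonds at C5 and C8 stay double as drawn.

What is new in the product? `O=[C:5]1[C@@H:6](F)[C:8](=O)[C@@H:1]1F` has a four-membered carbon ring, running C5, C6, C8, C1 and back to C5, with the two carbonyl carbons opposite each other. C6 and C1 each now bear a fluorine, a hydrogen and two ring bonds, and both are drawn as stereocentres.

Counted from the separated molecules: electronic energies, gas phase, geometries from B3LYP-D3(BJ)/def2-SVP throughout.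

At M06-2X/def2-TZVP this step's barrier is 8.5 kcal/mol, at ωB97M-V/def2-TZVP 8.7 kcal/mol: a move by +0.2 kcal/mol. For that change the class's median is -0.4 kcal/mol over 99 steps computed alike; eight of ten lie between -1.3 kcal/mol and +0.2 kcal/mol; this step lies at the upper edge of that span. The class's median move, -0.4 kcal/mol, is small: what counts on a next step of this class computed alike is the allowance: the barrier at M06-2X/def2-TZVP with the median added came within 0.9 kcal/mol of the barrier at ωB97M-V/def2-TZVP in eight of ten or more of these steps. Held against this step: the sum, 8.1 kcal/mol, lies 0.6 kcal/mol from the barrier at ωB97M-V/def2-TZVP, 8.7 kcal/mol: inside the allowance.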